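I start with the groups. The reactant is `COC(OC)[C:1]1=[C:8](C)[CH2:3][S:5](=O)(=O)[CH2:7]1`, a five-membered ring of C1, C8, C3, S5 and C7. The dimethoxymethyl group stands on C1. The methyl group stands on C8, the other carbon of the ring double bond. C3 and C7 are methylene carbons, and each is bonded to S5. S5 also bears two oxygens. The labelled step is `COC(OC)[C:1]1=[C:8](C)[CH2:3][S:5](=O)(=O)[CH2:7]1>>COC(OC)[C:1]([C:8](C)=[CH2:3])=[CH2:7].O=[S:5]=O`.

Now I compare the two sides. C3-S5 breaks. C7-S5 breaks. That releases sulfur dioxide, `O=S=O`, and leaves the open chain `[CH2:3]=[C:8](C)[C:1](=[CH2:7])C(OC)OC`. C3-C8 rises to a double bond. C1-C7 rises to a double bond. C8-C1 drops to a single bond. The dimethoxymethyl group stays on C1 and the methyl group stays on C8. That settles what changes in the drawing.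

Energies are the open part. The saddle point and the minima on both sides were optimised at B3LYP-D3(BJ)/def2-SVP. Every other level here is a single point on those geometries. How high is the barrier for this step? What does the reaction energy come to? What does each further level give for those two quantities, and by how much does its barrier differ? I fix the convention before I answer: the level is B3LYP-D3(BJ)/def2-SVP in the gas phase and the energies are given in electronic energy, unless something else is named; a barrier is counted from the reactant at its lowest located minimum.

I begin with the level of the geometries. The calculation finds a barrier of 19.6 kcal/mol in electronic energy above the reactant at its lowest located minimum at B3LYP-D3(BJ)/def2-SVP in the gas phase. For the two sides I write down a reaction energy in electronic energy between the separate, relaxed molecules of the two sides at B3LYP-D3(BJ)/def2-SVP in the gas phase that comes to 11.1 kcal/mol.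

I keep that as my reference and take the levels by name. Next comes B3LYP/6-31G(d). What is the barrier here? I get a barrier of 22.8 kcal/mol in electronic energy above the reactant at its lowest located minimum at B3LYP/6-31G(d)//B3LYP-D3(BJ)/def2-SVP in the gas phase. The two sides now stand at a reaction energy in electronic energy between the separate, relaxed molecules of the two sides at B3LYP/6-31G(d)//B3LYP-D3(BJ)/def2-SVP in the gas phase that comes to 7.0 kcal/mol. I note the shift straight away: going from B3LYP-D3(BJ)/def2-SVP to B3LYP/6-31G(d)//B3LYP-D3(BJ)/def2-SVP, in electronic energy in the gas phase, raises the barrier, counted from the reactant at its lowest located minimum, by 3.2 kcal/mol.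

I move on to the next name on my list. What does this single point say? It comes out as a barrier of 31.9 kcal/mol in electronic energy above the reactant at its lowest located minimum at M06-2X/def2-TZVP//B3LYP-D3(BJ)/def2-SVP in the gas phase. For the two sides I have a reaction energy in electronic energy between the separate, relaxed molecules of the two sides at M06-2X/def2-TZVP//B3LYP-D3(BJ)/def2-SVP in the gas phase that comes to 18.2 kcal/mol. I write this shift down as well: going from B3LYP-D3(BJ)/def2-SVP to M06-2X/def2-TZVP//B3LYP-D3(BJ)/def2-SVP, in electronic energy in the gas phase, raises the barrier, counted from the reactant at its lowest located minimum, by 12.3 kcal/mol.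

One name remains. I ask the same two questions and take the same three numbers. The saddle point stands at a barrier of 34.1 kcal/mol in electronic energy above the reactant at its lowest located minimum at ωB97M-V/def2-TZVP//B3LYP-D3(BJ)/def2-SVP in the gas phase. The two sides are separated by a reaction energy in electronic energy between the separate, relaxed molecules of the two sides at ωB97M-V/def2-TZVP//B3LYP-D3(BJ)/def2-SVP in the gas phase that comes to 19.2 kcal/mol. The last entry on my list is the shift: going from B3LYP-D3(BJ)/def2-SVP to ωB97M-V/def2-TZVP//B3LYP-D3(BJ)/def2-SVP, in electronic energy in the gas phase, raises the barrier, counted from the reactant at its lowest located minimum, by 14.5 kcal/mol.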